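`O=[c:4]1[o:2][n:9][c:6](-[c:3]2ccncc2)[o:8]1>>O=[C:4]=[O:2].c1c[c:3]([N:9]=[C:6]=[O:8])ccn1`

`O=[c:4]1[o:2][n:9][c:6](-[c:3]2ccccn2)[o:8]1>>O=[C:4]=[O:2].c1cc[c:3]([N:9]=[C:6]=[O:8])nc1`

Each of the two reactions drawn here, read from left to right, is a loss of carbon dioxide from a dioxazolone to an isocyanate (the Lossen type).

The single change between the two structures is the place of the ring nitrogen in the pyridyl group on C6. That group is bonded to C6 through C3, and C3 is itself a reacting atom. In the 4-pyridyl member the ring nitrogen stands opposite C3 across the six-membered ring, three bonds away from it; in the 2-pyridyl member it is bonded directly to C3. In neither member does this nitrogen belong to the reacting atoms.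

All the rest of the drawing is common to both members. Each reactant holds a five-membered dioxazolone ring. Its ring atoms run C4, O2, N9, C6, O8, and C4 also carries a carbonyl oxygen. In both reactions C3-N9 forms, while C3-C6, N9-O2 and C4-O8 break, so the pyridyl group passes from C6 to the neighbouring N9. C6-O8 gains double-bond character, and so does O2-C4. One product is carbon dioxide, built from C4, O2 and the carbonyl oxygen. The other is the isocyanate, in which the chain N9, C6, O8 hangs from C3 of the pyridyl ring.

For either member a barrier is the height above the reactant at its lowest located minimum; one set of geometries, from B3LYP-D3(BJ)/def2-SVP, serves both kinds of energy, and the harmonic frequencies come from there too; a gap is called only where it is larger than 1.0 kcal/mol; the numbers compared are barriers at B3LYP-D3(BJ)/def2-SVP in the gas phase; the free energies are for 298.15 K, each molecule taken as an ideal gas at 1 atm.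

The barriers in electronic energy are 42.7 kcal/mol for the 4-pyridyl member and 41.5 kcal/mol for the 2-pyridyl member, a gap of 1.2 kcal/mol with the 2-pyridyl member as the lower.

The 4-pyridyl member comes to a barrier of 38.1 kcal/mol in free energy, the 2-pyridyl member to one of 37.2 kcal/mol; with 0.9 kcal/mol between the two, the barriers are too close to call.

Between electronic energy and free energy the two barriers move by -4.6 kcal/mol (the 4-pyridyl member) and -4.3 kcal/mol (the 2-pyridyl member); the 2-pyridyl member's barrier less the 4-pyridyl member's makes a gap of -1.2 kcal/mol before the change and of -0.9 kcal/mol after, a move of 0.3 kcal/mol.

Among 269 counted pairs that 190 reactions of the class form, a barrier's move has a median size of 4.3 kcal/mol, a gap's move one of 0.2 kcal/mol, and eight of ten gaps move by no more than 0.5 kcal/mol; the order that is called in electronic energy, in 63 pairs, stands in free energy in 36, is turned round in none and is too close to call in 27; this pair is one of those counted.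

If a further pair of this class is in question, the estimate of the gap in free energy is the gap in electronic energy, to within 0.5 kcal/mol in eight cases of ten; a single barrier is another matter: its median move, 4.3 kcal/mol, is at least twice the gap's, 0.2 kcal/mol; what is counted is what the change of the kind of energy does to a pair's gap, not the error of the harmonic treatment.

For this pair the gap's move is 0.3 kcal/mol: within the 0.5 kcal/mol that covers eight cases of ten; the pair's order, called in electronic energy, comes too close to call in free energy.

How often such an estimate holds was counted on some computed cases of the class; for further cases it may hold less often.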